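`FC(F)(F)OC[C:1](COC(F)(F)F)=[O+:2][O-:4].[NH3:6]`

Start at the carbon that reacts: C1 in `[O-:4][O+:2]=[C:1](COC(F)(F)F)COC(F)(F)F` bears two identical arms, each a methylene group capped by a trifluoromethoxy group, and a double bond to O2. O2 holds the formal plus charge and is bonded to O4, the terminal oxygen, which holds the formal minus charge. The other molecule is ammonia, `[NH3:6]`, and one of the three hydrogens on its nitrogen N6 is named H6. The step as drawn, both sides with labels: `FC(F)(F)OC[C:1](COC(F)(F)F)=[O+:2][O-:4].[NH3:6]>>FC(F)(F)OC[C:1](COC(F)(F)F)([O:2][OH:4])[NH2:6]`. The step drawn here, read from left to right, is an addition of an N-H bond across a carbonyl oxide.

Two molecules stand on the left and one on the right: the product is `[NH2:6][C:1](COC(F)(F)F)(COC(F)(F)F)[O:2][OH:4]`, which carries no formal charges. Two bonds are new on the product side. C1-N6 forms, joining the ammonia nitrogen to the carbon of the former double bond. O4-H6 forms, making the terminal oxygen the end of a hydroperoxy group. One bond is gone: N6-H6 breaks, and N6 is left with two hydrogens as an amino group. C1-O2 drops to a single bond, and C1 now has four single bonds. The two parts of the ammonia, the amino group and H6, stand at opposite ends of the chain of C1, O2 and O4, with N6 on C1 and the former H6 on O4.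

Both reaction energies are differences between the separate, relaxed molecules of the two sides, product side less reactant side; in this class two molecules become one; the level is B3LYP-D3(BJ)/def2-SVP in the gas phase, for geometries and harmonic frequencies too; ideal gases, 1 atm for each species, 298.15 K: so the free energies are defined; the entropy term is the step's change of entropy times minus the temperature, and entropy that is lost gives that term a plus sign. This step's reaction energy is -51.0 kcal/mol in electronic energy and -36.9 kcal/mol in free energy: a correction of +14.1 kcal/mol. One molecule is left where two moved and turned freely, their lost motion now vibration: the entropy term alone comes to +10.8 kcal/mol; zero-point energy and thermal enthalpy account for the other +3.3 kcal/mol of the correction. For the 30,148 computed steps of whatever class in which two molecules become one, the largest with 28 non-hydrogen atoms, the median of the corrections is +18.1 kcal/mol and four in five fall between +16.0 kcal/mol and +19.8 kcal/mol; a step of an unknown class can go by the rule by the count of molecules: add 18.1 kcal/mol to its electronic reaction energy, with a margin of 2.1 kcal/mol. That count is mostly of cycloadditions, though, and a whole class of any kind can lie outside its margin, often at about 15 kcal/mol. Counting this class alone, 41 steps give a median correction of +15.8 kcal/mol, four in five between +13.9 kcal/mol and +17.2 kcal/mol; the step told here stands inside that range. On a further step of the class the estimate of the reaction energy in free energy is its electronic reaction energy plus 15.8 kcal/mol, with a margin of 1.9 kcal/mol (that range's widest reach from the median: at least four in five of the counted corrections are inside that margin); the margins told here describe the correction's spread, not the reaction energy's accuracy. For this step the estimate by the count of molecules is -32.9 kcal/mol, the computed value -36.9 kcal/mol: 4.0 kcal/mol away, outside the count's margin of 2.1 kcal/mol. With the class's median instead, -51.0 kcal/mol plus 15.8 kcal/mol makes -35.2 kcal/mol, 1.7 kcal/mol away from the computed -36.9 kcal/mol, inside the class's margin of 1.9 kcal/mol; here the class's rule comes nearer.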